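Beside the reacting atoms stand a pyridine ring and a carbonyl group, as the drawn reaction shows: `CCOC(=O)c1cc[c:8](-[c:6]2[n:1][o:2][c:9](=O)[o:3]2)cn1>>CCOC(=O)c1cc[c:8]([N:1]=[C:6]=[O:3])cn1.O=[C:9]=[O:2]`. As drawn, from left to right, this step is a loss of carbon dioxide from a dioxazolone to an isocyanate (the Lossen type). The reactant carries an ethyl ester group on the pyridine carbon next to the ring nitrogen. C8 stands para to that carbon, and one further ring carbon separates C8 from the ring nitrogen. The substituent on C8 is a dioxazolone ring, attached through C6. That ring has five members: two carbons, two oxygens and one nitrogen. Read round from C6, it runs through N1, O2, C9 and O3, and O3 closes back onto C6. C6 carries a double bond to N1 and single bonds to O3 and C8. C9 stands between O2 and O3 and carries a carbonyl oxygen outside the ring, an atom without a label. Two molecules stand on the product side. One is the isocyanate `CCOC(=O)c1cc[c:8]([N:1]=[C:6]=[O:3])cn1`, in which C8 bears N1 and C6 is doubly bonded to both N1 and O3. The other is carbon dioxide `O=[C:9]=[O:2]`, made up of C9, O2 and the former carbonyl oxygen. One bond is new: C8-N1 forms. Three are gone: C8-C6 breaks, N1-O2 breaks and C9-O3 breaks. C8 passes from C6 to N1, and the pyridine ring ends up on nitrogen. C6-O3 rises to a double bond, and O2-C9 rises to a double bond. The geometries come from B3LYP-D3(BJ)/def2-SVP and stay the same at both levels; the comparison is of electronic energies in the gas phase; a reaction energy is the difference between the separate, relaxed molecules of the two sides. This step's reaction energy reads -43.0 kcal/mol at B3LYP-D3(BJ)/def2-SVP and -46.8 kcal/mol at B3LYP-D3(BJ)/def2-TZVP, a shift of -3.8 kcal/mol. Among the 256 steps counted for this class, the shift has its median at -3.9 kcal/mol; -4.5 kcal/mol to -3.5 kcal/mol holds eight of ten; this step, one of those counted, lies inside that span. With a further step of this class in hand, take 3.9 kcal/mol off its reaction energy at B3LYP-D3(BJ)/def2-SVP to estimate the one at B3LYP-D3(BJ)/def2-TZVP, with a margin of 0.6 kcal/mol, as far as that span reaches from the median; the margin is on the shift between the two levels alone, not on how accurate either level is. On this step: -43.0 kcal/mol less 3.9 kcal/mol gives -46.9 kcal/mol; the calculation at B3LYP-D3(BJ)/def2-TZVP has -46.8 kcal/mol; the difference, 0.1 kcal/mol, is inside the margin.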